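On seeing the allyl vinyl ether `CC/[CH:3]=[CH:2]/[CH2:6][O:4][CH:5]=[CH2:8]`, the forecaster thought of a sigmatropic shift in which all the changes would happen in a single pass around a cyclic array. The drawn structures fix what has to occur on the way to `CC[C@H:3]([CH2:8][CH:5]=[O:4])[CH:2]=[CH2:6]`. C8-C3 forms and O4-C6 breaks. C5-O4 rises to a double bond, and C6-C2 rises to a double bond as well. C8-C5 drops to a single bond, and so does C2-C3. The carbon C3 carries an ethyl group and becomes a stereocentre in the aldehyde. The reacting atoms form a ring of six atoms at the transition state, and the path treated in this discussion is the boat.

The forecaster reasoned that the ethyl group on C3 would matter only slightly to the approach of C8. It reasoned that a boat arrangement should cost extra energy through eclipsing of the two three-atom fragments and through poorer overlap at the ends of the new bond, so that the barrier would lie some way above what a chair path of a simple acyclic ether would need. For the geometry, the forecaster expected the carbon-oxygen bond to be stretched beyond a normal single bond yet still engaged, while the carbon-carbon contact should remain the longer of the two. The forecaster judged that a forming bond still long and a breaking bond moderately advanced would put the saddle point near the midpoint of the change.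

The geometry comes first. In the reactant minimum the ether linkage is an ordinary single bond, with O4-C6 measuring 1.42 Å at the reactant end of the path. The optimised saddle point has O4-C6 measuring 2.00 Å at the transition state. For this breaking bond, the forecast of 1.95 Å for O4-C6 is 0.05 Å shorter than the calculated value and counts as a hit. The other end of the array is the carbon-carbon contact, for which the calculation finds C8-C3 measuring 2.43 Å; the bond it is heading for appears with C8-C3 measuring 1.55 Å at the product end of the path. The blind forecast of 2.25 Å for C8-C3 at the transition state is 0.18 Å shorter than the calculated value.

Distances alone do not say how much bonding has been exchanged, and bond orders are the natural next question. As a convention for what follows, charges are IAO charges and bond orders are Wiberg bond orders in the IAO basis, at B3LYP-D3(BJ)/def2-SVP. The saddle point shows an O4-C6 bond order of 0.37 at the transition state and a C8-C3 bond order of 0.29. The four bonds of the frame that only change their order can be read in the same way: the vinyl ether side has a C5-O4 bond order of 1.43 and a C8-C5 bond order of 1.51, and the allyl side has a C6-C2 bond order of 1.44 and a C2-C3 bond order of 1.49. Expressed as progress, O4-C6 has covered 61% of the way to its product bond order, whereas C8-C3 has covered 29% of the way to its product bond order. Over both bonds, the two forming and breaking bonds have made 45% of their change in bond order on average. On the question of where the saddle point lies along the change, the blind forecast that the transition state would be central holds: this is a central transition state.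

The energies remain. To fix the terms, energies are given in electronic energy at ωB97X-D/def2-TZVP//B3LYP-D3(BJ)/def2-SVP in the gas phase, unless something else is named, and a barrier is counted from the minimum at the reactant end of the path. The rearrangement to the aldehyde is computed with a reaction energy of -16.4 kcal/mol in electronic energy between the minima at the two ends of the path at ωB97X-D/def2-TZVP//B3LYP-D3(BJ)/def2-SVP in the gas phase. How much the height depends on the functional can be seen at the extremes of those tried, with a barrier of 31.1 kcal/mol in electronic energy above the minimum at the reactant end of the path at B3LYP-D3(BJ)/def2-SVP in the gas phase on one side. On the other side stands a barrier of 38.7 kcal/mol in electronic energy above the minimum at the reactant end of the path at M06-2X/6-31G(d)//B3LYP-D3(BJ)/def2-SVP in the gas phase. The value against which the estimate is to be set is a barrier of 37.0 kcal/mol in electronic energy above the minimum at the reactant end of the path at ωB97X-D/def2-TZVP//B3LYP-D3(BJ)/def2-SVP in the gas phase. Regarding the height of the boat path, the blind forecast of 34.0 kcal/mol for the barrier in electronic energy above the minimum at the reactant end of the path at ωB97X-D/def2-TZVP//B3LYP-D3(BJ)/def2-SVP in the gas phase lies 3.0 kcal/mol under the calculated value.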